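The bonds to be made and broken stand in `CO[CH2:8][C@H:3](C)[O:2][C:7](SC)=[S:4]>>CO/[CH:8]=[CH:3]\C.CS[C:7](=[O:2])[SH:4]`: H8-S4 forms, while H8-C8 and C3-O2 break. As drawn, from left to right, this step is a Chugaev elimination.

As drawn, the reactant `CO[CH2:8][C@H:3](C)[O:2][C:7](=[S:4])SC` is a neutral xanthate ester, and no second molecule enters the step. Its central carbon C7 carries three heteroatoms: the thiocarbonyl sulfur S4 by a double bond, O2 by a single bond, and a sulfur that bears a methyl group. O2 links C7 to C3, a stereocentre that bears one hydrogen and a methyl group and is joined to C8. C8 is a methylene carbon; H8 is one of its two hydrogens, and its remaining substituent is a methoxy group, whose oxygen is not among the reacting atoms.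

In the drawn reactant, S4 and H8 stand five bonds apart, along the chain S4, C7, O2, C3, C8, H8. At the saddle point, the reacting atoms form a ring of six atoms. H8 passes from C8 to S4, and the break at C3-O2 divides the molecule into two products.

In `C/[CH:3]=[CH:8]\OC`, C8-C3 has risen to a double bond; C8 bears the methoxy group and one hydrogen, C3 the methyl group and one hydrogen, and these two groups stand on the same side as drawn. The stereocentre at C3 is gone. In `CS[C:7](=[O:2])[SH:4]`, O2-C7 has risen to a double bond, C7-S4 has dropped to a single bond, and S4 now bears the former H8, while C7 retains its methylthio group.

Both barriers are electronic energies in the gas phase, counted from the reactant at its lowest located minimum, on geometries from B3LYP-D3(BJ)/def2-SVP. The barrier of this step: 37.0 kcal/mol at B3LYP/def2-SVP; 36.6 kcal/mol at B3LYP-D3(BJ)/def2-SVP; the move, -0.4 kcal/mol. Among the 94 steps of its class computed alike the median move is -0.5 kcal/mol; between -1.6 kcal/mol and +0.8 kcal/mol lie eight of ten: this step lies inside that span. The class's median move, -0.5 kcal/mol, is small: what counts on a next step of this class computed alike is the allowance: the barrier at B3LYP/def2-SVP with the median added came within 1.3 kcal/mol of the barrier at B3LYP-D3(BJ)/def2-SVP in eight of ten or more of these steps. For this step too the sum came within the allowance: 36.5 kcal/mol, 0.1 kcal/mol from its barrier at B3LYP-D3(BJ)/def2-SVP; without the median added the miss is 0.4 kcal/mol; this step is itself among the 94 steps counted.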